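How much does the group opposite the ring nitrogen change the barrier when the azide closes onto that nitrogen?

Let us begin with the drawing, and take the methoxy member with its reacting atoms labelled: `COc1cc(C)[n:6][c:3]([N:4]=[N+:7]=[N-:8])c1`. The ring nitrogen is N6. On one side of it stands C3, which carries the azide chain N4, N7, N8; on the other side stands a ring carbon with a methyl group. Those two neighbours are the same in all eleven molecules. Here is the whole change as drawn: `COc1cc(C)[n:6][c:3]([N:4]=[N+:7]=[N-:8])c1>>COc1cc(C)[n:6]2[c:3](c1)[n:4][n:7][n:8]2`. One bond forms, N6-N8, and nothing breaks. The product, `COc1cc(C)n2nnnc2c1`, has a five-membered ring of four nitrogens and one carbon fused to the six-membered ring.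

What differs from member to member is a single group, and it stands on the ring carbon para to N6. That carbon lies three bonds from N6 either way round the ring. Two members attach their group through oxygen: methoxy and acetoxy, as in `CC(=O)Oc1cc(C)nc(N=[N+]=[N-])c1`. Three attach it through a saturated carbon: ethyl, cyclobutyl and difluoromethyl, as in `Cc1cc(C(F)F)cc(N=[N+]=[N-])n1`. The formyl member, `Cc1cc(C=O)cc(N=[N+]=[N-])n1`, has a carbon-oxygen double bond attached at that position. The remaining five carry a second six-membered ring there: 3-methoxyphenyl, 4-cyanophenyl, 3-nitrophenyl, 4-nitrophenyl and pentafluorophenyl, as in `Cc1cc(-c2c(F)c(F)c(F)c(F)c2F)cc(N=[N+]=[N-])n1`.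

What would one predict from these drawings alone? The forecaster reasoned that the lone pair of N6 would be the nucleophile and the azide chain the electrophilic partner. It reasoned that the group para to N6 would communicate directly with that lone pair through the ring. The forecaster expected that groups pushing electron density into the ring would lower the barrier, and that groups pulling density out would raise it. The forecaster expected that the methoxy group would give the lowest barrier as the strongest donor of the set. Ethyl and cyclobutyl should come next as weak donors, and 3-methoxyphenyl should come after them as a roughly neutral aryl group. The forecaster thought that the acetoxy group would sit near the middle, donating through its oxygen but withdrawing through the ester. The forecaster judged that the aryl groups with nitro or cyano substituents would withdraw only moderately through a twisted link, in the order 3-nitrophenyl, 4-cyanophenyl, 4-nitrophenyl. Pentafluorophenyl should withdraw harder still by induction, and difluoromethyl should come above it with its pull directly on the ring. The forecaster expected that the formyl group would drain the lone pair most effectively and would sit highest.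

Now the calculation. The setting, unless another is named: electronic energy, ωB97M-V/def2-TZVP//B3LYP-D3(BJ)/def2-SVP, the gas phase, with a barrier measured from the minimum at the reactant end of the path. The blind forecast that the barriers would rise in the order the methoxy member, the ethyl member, the cyclobutyl member, the 3-methoxyphenyl member, the acetoxy member, the 3-nitrophenyl member, the 4-cyanophenyl member, the 4-nitrophenyl member, the pentafluorophenyl member, the difluoromethyl member and the formyl member stays open: the calculation does not settle it: in rising order of the barrier in electronic energy above the minimum at the reactant end of the path at ωB97M-V/def2-TZVP//B3LYP-D3(BJ)/def2-SVP in the gas phase: the methoxy member, 19.0 kcal/mol, and the ethyl member, 19.3 kcal/mol, and the 3-methoxyphenyl member, 19.4 kcal/mol, and the cyclobutyl member, 19.5 kcal/mol, and the difluoromethyl member, 19.5 kcal/mol, and the formyl member, 19.6 kcal/mol, and the 3-nitrophenyl member, 19.7 kcal/mol, and the 4-cyanophenyl member, 19.7 kcal/mol, and the acetoxy member, 19.7 kcal/mol, and the 4-nitrophenyl member, 19.8 kcal/mol, and the pentafluorophenyl member, 19.8 kcal/mol, about the same. These values sit inside a range of 0.8 kcal/mol between the lowest and the highest value of the barrier in electronic energy above the minimum at the reactant end of the path at ωB97M-V/def2-TZVP//B3LYP-D3(BJ)/def2-SVP in the gas phase in the series.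

What about the product end of the path? For the two groups attached through oxygen, the calculation has a reaction energy for the methoxy member of -5.9 kcal/mol in electronic energy between the minima at the two ends of the path at ωB97M-V/def2-TZVP//B3LYP-D3(BJ)/def2-SVP in the gas phase and a reaction energy for the acetoxy member of -4.5 kcal/mol in electronic energy between the minima at the two ends of the path at ωB97M-V/def2-TZVP//B3LYP-D3(BJ)/def2-SVP in the gas phase. The groups attached through a saturated carbon come with a reaction energy for the ethyl member of -6.1 kcal/mol in electronic energy between the minima at the two ends of the path at ωB97M-V/def2-TZVP//B3LYP-D3(BJ)/def2-SVP in the gas phase, a reaction energy for the cyclobutyl member of -6.5 kcal/mol in electronic energy between the minima at the two ends of the path at ωB97M-V/def2-TZVP//B3LYP-D3(BJ)/def2-SVP in the gas phase and a reaction energy for the difluoromethyl member of -6.2 kcal/mol in electronic energy between the minima at the two ends of the path at ωB97M-V/def2-TZVP//B3LYP-D3(BJ)/def2-SVP in the gas phase. The carbon-oxygen double bond stands on its own, with a reaction energy for the formyl member of -6.8 kcal/mol in electronic energy between the minima at the two ends of the path at ωB97M-V/def2-TZVP//B3LYP-D3(BJ)/def2-SVP in the gas phase. Among the aryl groups there are a reaction energy for the 3-methoxyphenyl member of -5.9 kcal/mol in electronic energy between the minima at the two ends of the path at ωB97M-V/def2-TZVP//B3LYP-D3(BJ)/def2-SVP in the gas phase, a reaction energy for the 3-nitrophenyl member of -5.3 kcal/mol in electronic energy between the minima at the two ends of the path at ωB97M-V/def2-TZVP//B3LYP-D3(BJ)/def2-SVP in the gas phase and a reaction energy for the 4-cyanophenyl member of -5.3 kcal/mol in electronic energy between the minima at the two ends of the path at ωB97M-V/def2-TZVP//B3LYP-D3(BJ)/def2-SVP in the gas phase. The last two aryl groups bring a reaction energy for the 4-nitrophenyl member of -5.2 kcal/mol in electronic energy between the minima at the two ends of the path at ωB97M-V/def2-TZVP//B3LYP-D3(BJ)/def2-SVP in the gas phase and a reaction energy for the pentafluorophenyl member of -5.4 kcal/mol in electronic energy between the minima at the two ends of the path at ωB97M-V/def2-TZVP//B3LYP-D3(BJ)/def2-SVP in the gas phase.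

Next comes the transition state, and with it the bonding. By bond order is meant the Wiberg bond order in the IAO basis, at B3LYP-D3(BJ)/def2-SVP. The transition state is early in all eleven members. The optimised structures have an N6-N8 distance of 2.01 Å at the transition state of the methoxy member, an N6-N8 distance of 2.00 Å at the transition state of the formyl member and an N6-N8 distance of 1.99 Å at the transition state of the pentafluorophenyl member. Measured by bonding, N6-N8 stands at 35% of its change in bond order at the transition state of the methoxy member, and N6-N8 stands at 36% of its change in bond order at the transition state of the 4-nitrophenyl member.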